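Start with the groups on the atoms that react, as drawn here: `COC(=O)C[N:9]=[N+:7]=[N-:5].O=C(C(F)(F)F)[CH:3]=[CH2:8]>>COC(=O)C[N:9]1[N:7]=[N:5][C@@H:3](C(=O)C(F)(F)F)[CH2:8]1`. In the azide, N9 carries a methylene that leads on to the methyl ester, while N5 stands bare at the other end of the nitrogen chain. In the alkene, C3 bears the ketone carbonyl with its trifluoromethyl group, and C8 is a plain methylene end.

The step drawn here, read from left to right, is a 1,3-dipolar cycloaddition of an azide to an alkene.

Two new bonds form, N9-C8 and N5-C3, and the product ring holds five atoms: N9, N7, N5, C3 and C8. In that ring, C8-C3 drops to a single bond, and so does N9-N7.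

How hard should this be? The forecaster reasoned that additions of this kind are slow by nature. It expected the azide to have to bend strongly, and it thought the alkene should give up its conjugation with the ketone only gradually. It also expected the ketone to make the alkene electron-poor, which should bring the barrier below that of a plain olefin. On the energy released, the forecaster reasoned that two pi bonds are traded for two sigma bonds, so the reaction should run downhill. It expected the new ring to offer no special stabilisation, and it thought the lost conjugation at the ketone should temper the gain.

At the saddle point the reacting atoms form a ring of five atoms, and the shape is s-cis: the carbonyl group on C3 has its oxygen on the same side of its bond to C3 as the double bond C8-C3.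

For the figures that come next, the setting, unless another is named: electronic energy, ωB97M-V/def2-TZVP//B3LYP-D3(BJ)/def2-SVP, the gas phase, with a barrier measured from the separated molecules. The calculation finds a barrier of 11.0 kcal/mol above the separated molecules, in electronic energy at ωB97M-V/def2-TZVP//B3LYP-D3(BJ)/def2-SVP in the gas phase. The blind forecast of 18.5 kcal/mol for the barrier in electronic energy above the separated molecules at ωB97M-V/def2-TZVP//B3LYP-D3(BJ)/def2-SVP in the gas phase proved 7.5 kcal/mol too high.

That is the bare electronic figure, and a working chemist meets other kinds. Next on the list stands a barrier of 12.4 kcal/mol above the separated molecules, in electronic energy with zero-point energy at ωB97M-V/def2-TZVP//B3LYP-D3(BJ)/def2-SVP in the gas phase. Enthalpy brings a barrier of 11.9 kcal/mol above the separated molecules, in enthalpy at ωB97M-V/def2-TZVP//B3LYP-D3(BJ)/def2-SVP in the gas phase. Then comes a barrier of 24.9 kcal/mol above the separated molecules, in free energy (harmonic, 1 atm) at ωB97M-V/def2-TZVP//B3LYP-D3(BJ)/def2-SVP in the gas phase.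

The treatment of low modes after Grimme places each vibration's entropy between that of a harmonic oscillator and that of a free rotor, closer to the rotor the softer the vibration, and it leaves zero-point energy and enthalpy harmonic.

Handled that way, the saddle point stands at a barrier of 26.4 kcal/mol above the separated molecules, in free energy (low modes after Grimme, 1 atm) at ωB97M-V/def2-TZVP//B3LYP-D3(BJ)/def2-SVP in the gas phase. With the other standard state, the harmonic treatment shows a barrier of 23.0 kcal/mol above the separated molecules, in free energy (harmonic, 1 M) at ωB97M-V/def2-TZVP//B3LYP-D3(BJ)/def2-SVP in the gas phase. The low-mode treatment on that same footing shows a barrier of 24.5 kcal/mol above the separated molecules, in free energy (low modes after Grimme, 1 M) at ωB97M-V/def2-TZVP//B3LYP-D3(BJ)/def2-SVP in the gas phase.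

Now keep the structures and swap the method. On the geometries optimised at B3LYP-D3(BJ)/def2-SVP, the saddle point's and those of the minima on both sides, the barrier in electronic energy above the separated molecules in the gas phase comes to 3.9 kcal/mol at B3LYP-D3(BJ)/def2-SVP, 12.2 kcal/mol at B3LYP/6-31G(d), 3.7 kcal/mol at B3LYP-D3(BJ)/6-31G(d), 7.9 kcal/mol at M06-2X/6-31G(d) and 11.0 kcal/mol at ωB97M-V/def2-TZVP. For the first comparison, set against B3LYP-D3(BJ)/def2-SVP, B3LYP/6-31G(d)//B3LYP-D3(BJ)/def2-SVP raises the barrier, counted from the separated molecules, by 8.3 kcal/mol; both barriers are in electronic energy in the gas phase. Next, set against B3LYP-D3(BJ)/def2-SVP, B3LYP-D3(BJ)/6-31G(d)//B3LYP-D3(BJ)/def2-SVP moves the barrier, counted from the separated molecules, by 0.2 kcal/mol: the two values count as about the same; both barriers are in electronic energy in the gas phase. Then, set against B3LYP-D3(BJ)/def2-SVP, M06-2X/6-31G(d)//B3LYP-D3(BJ)/def2-SVP raises the barrier, counted from the separated molecules, by 4.0 kcal/mol; both barriers are in electronic energy in the gas phase.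

Where does the step lead? The ring closure delivers a reaction energy of -29.0 kcal/mol between the separate, relaxed molecules of the two sides, in electronic energy at ωB97M-V/def2-TZVP//B3LYP-D3(BJ)/def2-SVP in the gas phase. The blind forecast of -31.0 kcal/mol for the reaction energy in electronic energy between the separate, relaxed molecules of the two sides at ωB97M-V/def2-TZVP//B3LYP-D3(BJ)/def2-SVP in the gas phase proved 2.0 kcal/mol too low, which counts as a hit. The path shows a reaction energy of -24.0 kcal/mol between the minima at the two ends of the path, in electronic energy at ωB97M-V/def2-TZVP//B3LYP-D3(BJ)/def2-SVP in the gas phase. The same path also shows a reaction energy of -18.6 kcal/mol between the minima at the two ends of the path, in electronic energy at B3LYP-D3(BJ)/def2-SVP in the gas phase.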